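Note to self, ring opening with loss of carbon monoxide. Start at the reactant end of the path, with the ring whole: `Cl[C:7]1=[C:8](c2ccccc2)[O:2][C:1](=[O:6])[C:9]1=[O:5]`. It is a five-membered ring of four carbons and one oxygen.

Walk round it. C7 carries the chlorine and is double-bonded to C8, which carries the phenyl group. C8 is joined to the ring oxygen O2, O2 to the carbonyl carbon C1, C1 to the second carbonyl carbon C9, and C9 back to C7. O6 is the carbonyl oxygen on C1, and O5 is the one on C9.

The whole step: `Cl[C:7]1=[C:8](c2ccccc2)[O:2][C:1](=[O:6])[C:9]1=[O:5]>>[O+:6]#[C-:1].Cl[C:7]([C:8](c1ccccc1)=[O:2])=[C:9]=[O:5]`. The products are `[C-:1]#[O+:6]` and the open chain `[O:5]=[C:9]=[C:7](Cl)[C:8](=[O:2])c1ccccc1`. Two bonds break, O2-C1 and C1-C9, and both of them are bonds to C1, so C1 leaves with O6 as carbon monoxide. As drawn, C1-O6 goes from a double bond to a triple bond. In the chain, O2-C8 rises to a double bond, C9-C7 rises to a double bond, and C7-C8 drops to a single bond. C7 keeps the chlorine, C8 keeps the phenyl group, and C9 keeps O5.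

What is open? Where along the path does the transition state lie, and how high is it? And do O2-C1 and C1-C9 break together, or one after the other?

Conventions for everything below: unless something else is named, an energy here is an electronic energy at B3LYP-D3(BJ)/def2-SVP in the gas phase, and a barrier is counted from the minimum at the reactant end of the path. Also, by bond order is meant the Wiberg bond order in the IAO basis.

The thing to watch is the pair of ring bonds on C1. At 1% of the stretch of the path in which the bonds change the electronic energy at B3LYP-D3(BJ)/def2-SVP in the gas phase is 7.6 kcal/mol above the minimum at the reactant end of the path, with O2-C1 at 1.45 Å (bond order 0.90), C1-C9 at 1.61 Å (0.84).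

Next, the place where each of the two bonds passes the middle of its change. O2-C1 is half changed at 25% of the stretch of the path in which the bonds change, and C1-C9 is half changed at 44% of that stretch.

Now the top of the path. The transition state lies at 55% of that stretch. How does that place read in terms of the bond changes? Judged by how far the bond changes have come, the transition state is late. Which of the two breaking bonds has come further by then? At the transition state, C1-C9 is less advanced than O2-C1.

And the height of that top? For the climb the calculation has a barrier in electronic energy above the minimum at the reactant end of the path at B3LYP-D3(BJ)/def2-SVP in the gas phase that comes to 35.5 kcal/mol. A second level gives a barrier in electronic energy above the minimum at the reactant end of the path at ωB97M-V/def2-TZVP//B3LYP-D3(BJ)/def2-SVP in the gas phase that comes to 33.2 kcal/mol.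

Past the top, look at the two pieces coming apart, the unit of C1 and O6 and the chain of C7, C8 and C9. At 99% of the stretch of the path in which the bonds change the electronic energy at B3LYP-D3(BJ)/def2-SVP in the gas phase is 31.7 kcal/mol above the minimum at the reactant end of the path, with O2-C1 at 2.50 Å (bond order 0.07), C1-C9 at 2.70 Å (0.05).

Back to the question of sequence: along the path C1-C9 lags behind O2-C1.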